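How high is the barrier for this ring to lose dinitrogen, and does that barrier have one value?

Begin with the drawing, `CC(C)[C:4]1=[C:1](Cl)[CH2:8][N:6]=[N:9][CH2:5]1>>CC(C)[C:4]([C:1](Cl)=[CH2:8])=[CH2:5].[N:6]#[N:9]`. C1 carries the chlorine and C4 carries the isopropyl group, and a double bond joins these two atoms. C8 is the methylene next to C1, and C5 is the methylene next to C4. The ring has six atoms. C8 is bonded to N6, C5 is bonded to N9, and a double bond joins N6 and N9. Now read off what must change. C8-N6 and C5-N9 break. C8-C1 and C4-C5 each rise to a double bond, C1-C4 drops to a single bond, and N9-N6 becomes a triple bond.

The step drawn here, read from left to right, is a retro-Diels-Alder loss of dinitrogen from a 3,6-dihydropyridazine to a diene.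

The forecaster pictured both carbon-nitrogen bonds weakening in one concerted event. It reasoned that the chlorine and the isopropyl group should ease the barrier slightly by stabilising the developing conjugation. The forecaster reasoned that dinitrogen would leave as a supremely stable small molecule and that a conjugated diene would replace the weak carbon-nitrogen bonds. The bond energy balance should therefore favour the products heavily.

Now for numbers, with one convention first: energies are given in electronic energy at ωB97M-V/def2-TZVP//B3LYP-D3(BJ)/def2-SVP in the gas phase, unless something else is named, and a barrier is counted from the reactant at its lowest located minimum. The calculation gives a barrier of 14.3 kcal/mol in electronic energy above the reactant at its lowest located minimum at ωB97M-V/def2-TZVP//B3LYP-D3(BJ)/def2-SVP in the gas phase. The blind forecast of 32.0 kcal/mol for the barrier in electronic energy above the reactant at its lowest located minimum at ωB97M-V/def2-TZVP//B3LYP-D3(BJ)/def2-SVP in the gas phase was 17.7 kcal/mol too high.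

Is that the whole answer? Keep the geometries, change the method used for the energy, and the same saddle point carries other values. The barrier in electronic energy above the reactant at its lowest located minimum in the gas phase, always with the saddle point and the minima on both sides as optimised at B3LYP-D3(BJ)/def2-SVP, comes to 11.2 kcal/mol at B3LYP-D3(BJ)/def2-SVP, 13.1 kcal/mol at M06-2X/6-311+G(d,p), 13.8 kcal/mol at M06-2X/6-31G(d), 15.5 kcal/mol at ωB97X-D/def2-TZVP and 14.3 kcal/mol at ωB97M-V/def2-TZVP. Take the shifts one at a time. Going from B3LYP-D3(BJ)/def2-SVP to M06-2X/6-311+G(d,p)//B3LYP-D3(BJ)/def2-SVP, in electronic energy in the gas phase, raises the barrier, counted from the reactant at its lowest located minimum, by 1.9 kcal/mol. Likewise, going from B3LYP-D3(BJ)/def2-SVP to M06-2X/6-31G(d)//B3LYP-D3(BJ)/def2-SVP, in electronic energy in the gas phase, raises the barrier, counted from the reactant at its lowest located minimum, by 2.6 kcal/mol. In the same way, going from B3LYP-D3(BJ)/def2-SVP to ωB97X-D/def2-TZVP//B3LYP-D3(BJ)/def2-SVP, in electronic energy in the gas phase, raises the barrier, counted from the reactant at its lowest located minimum, by 4.3 kcal/mol.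

Where does the step lead? Past the saddle point stand the diene and dinitrogen. The calculation finds a reaction energy in electronic energy between the minima at the two ends of the path at ωB97M-V/def2-TZVP//B3LYP-D3(BJ)/def2-SVP in the gas phase that comes to -35.9 kcal/mol. Beside it stands a reaction energy in electronic energy between the minima at the two ends of the path at B3LYP-D3(BJ)/def2-SVP in the gas phase that comes to -30.9 kcal/mol. Now pull the two products apart and let each relax. The computed result is a reaction energy in electronic energy between the separate, relaxed molecules of the two sides at ωB97M-V/def2-TZVP//B3LYP-D3(BJ)/def2-SVP in the gas phase that comes to -34.4 kcal/mol. The blind forecast of -45.0 kcal/mol for the reaction energy in electronic energy between the separate, relaxed molecules of the two sides at ωB97M-V/def2-TZVP//B3LYP-D3(BJ)/def2-SVP in the gas phase was 10.6 kcal/mol too low.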